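`C[O:8][C:1][CH2:2]c1ccncc1`

Two bonds are at stake, H2-C1 and H2-C2, in `C[O:8][C:1][CH2:2]c1ccncc1>>C[O:8]/[CH:1]=[CH:2]/c1ccncc1`. H2-C1 forms and H2-C2 breaks, so H2 leaves C2 for the neighbouring C1. The step drawn here, read from left to right, is a 1,2-shift of hydrogen in a singlet carbene.

Now the neighbours of the reacting atoms. C1 starts with two partners, O8 of the methoxy group and C2, and it bears no hydrogen. C2 carries the pyridine ring, joined at the ring carbon opposite the nitrogen, along with H2 and one further hydrogen. In the product C1 holds O8, C2 and the former H2, and C2-C1 rises to a double bond.

What has to be known? Where does H2 stand at the transition state, how far has each bond changed, what happens to the other bonds on C1, and how high is the climb?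

For a yardstick, the optimised structures have H2-C2 at 1.11 Å at the reactant end of the path and H2-C1 at 1.09 Å at the product end of the path. Between these ends, the saddle point shows H2-C1 at 1.32 Å and H2-C2 at 1.33 Å at the transition state. What marks this structure as a saddle point? It has a single imaginary frequency of 1374i cm-1.

Lengths leave the question of how far each bond has changed. Here by bond order is meant the Wiberg bond order in the IAO basis, by charge the IAO charge, at B3LYP-D3(BJ)/def2-SVP. H2-C1 has made 46% of its change in bond order at the transition state, and H2-C2 has made 51% of its change in bond order. How well do the two changes keep pace? The structure has a synchronicity of 0.95 at the transition state. And its place between reactant and product? The saddle point is central, and on average the two forming and breaking bonds stand at 49% of their change in bond order at the transition state.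

The remaining bonds on C1 need checking too: the same structure has C2-C1 with a bond order of 1.39 and O8-C1 with a bond order of 1.22. What charge does the travelling hydrogen carry? The calculation sets H2 with a charge of 0.12 e at the reactant end of the path beside H2 with a charge of 0.24 e at the transition state.

Does anything stop between the two ends? The path has a single stage.

Only the energies are still open. Note that energies are given in electronic energy at ωB97M-V/def2-TZVP//B3LYP-D3(BJ)/def2-SVP in the gas phase, unless something else is named, and a barrier is counted from the minimum at the reactant end of the path. How high is the climb? The calculation gives a barrier in electronic energy above the minimum at the reactant end of the path at ωB97M-V/def2-TZVP//B3LYP-D3(BJ)/def2-SVP in the gas phase that comes to 21.0 kcal/mol. And where does the step end? The computed answer is a reaction energy in electronic energy between the minima at the two ends of the path at ωB97M-V/def2-TZVP//B3LYP-D3(BJ)/def2-SVP in the gas phase that comes to -50.3 kcal/mol.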